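The forecaster saw only the drawn structures, the list of bonds that change and the setting of the calculation; no length, no bond order and no energy lay before it. The reaction is `C#C/[C:2](=[N:1]/[OH:6])[CH3:9]>>[OH:6][CH3:9].C#C[C:2]#[N:1]`. In the reactant `C#C/[C:2](=[N:1]/[OH:6])[CH3:9]` the carbon C2 bears an ethynyl group and the methyl carbon C9, and it is doubly bonded to N1, which carries the hydroxyl oxygen O6. The products are `[OH:6][CH3:9]` and `C#C[C:2]#[N:1]`. Between the two drawings C9-O6 forms, C9-C2 breaks and N1-O6 breaks, while C2-N1 is drawn double on the one side and triple on the other. The atoms C9, C2, N1 and O6 make up a ring of four atoms at the transition state.

The forecaster reasoned that such a small ring would be costly to reach. It reasoned that the methyl group would have to bridge two centres that are not neighbours in the reactant. The ethynyl group was expected to help only slightly, through conjugation with the developing cyano group. The forecaster thought that nothing else would assist the methyl group, since it saw no base, no polar surroundings and no helpful lone pair. The barrier was therefore expected to stand above those common for pericyclic reactions. The forecaster pictured the methyl group between C2 and O6 at the transition state, so that the old bond to C2 should be stretched. The bond from nitrogen to oxygen was expected to be clearly elongated as well, though not severed. The forecaster assumed that the two sides would lie close in energy and that bond breaking and bond making would balance. The transition state should therefore be central.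

The energies at B97-D3/def2-mSVP are electronic energies with zero-point energy in the gas phase, each side as the set optimised it, the molecules of a side together as one complex: the energies and the saddle point come from the data set of Grambow, Pattanaik and Green, which checked that the motion of the imaginary mode fits the bonds that change and reports no path followed down from the saddle point. Ours, at B3LYP-D3(BJ)/def2-SVP on the set's geometries, are the bond orders (Wiberg, IAO basis), the IAO charges and any energy named at that level.

The geometry comes before the energies. The reactant has C9-C2 measuring 1.51 Å in the reactant and N1-O6 measuring 1.40 Å. The saddle point shows C9-O6 at 2.01 Å and C9-C2 at 2.43 Å and N1-O6 at 1.53 Å at the transition state. The bond orders describe the same ring: the bond order of C9-C2 at the transition state, 0.39, is smaller than that of N1-O6, 0.83. The new bond has a bond order of 0.41 for C9-O6 at the transition state, and the bond within the developing cyano group has a bond order of 1.95 for C2-N1. On how far each breaking bond has come: C9-C2 has made 61% of its change in bond order, and N1-O6 has made 21% of its change in bond order. On the forming bond: C9-O6 has made 41% of its change in bond order. Over the whole ring, on average the three forming and breaking bonds stand at 41% of their change in bond order.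

For the energies, the calculation gives an 81.5 kcal/mol barrier above the reactant. It gives a reaction energy that comes to -10.6 kcal/mol. At this level the calculation puts the products' complex further below the reactant than the forecaster's guess of two sides close in energy implied. For the back reaction it gives a reverse barrier of 92.1 kcal/mol above the products' complex.

The verdicts come item by item. On the bond from the methyl carbon to C2: the blind forecast of 2.15 Å for C9-C2 at the transition state is 0.28 Å shorter than the calculated value. On the bond from nitrogen to oxygen: the forecast of 1.85 Å for N1-O6 is 0.32 Å longer than the calculated value. On the position of the saddle point: the blind forecast that the transition state would be central holds: this is a central transition state. On the height of the barrier: the blind forecast of 68.0 kcal/mol for the barrier lies 13.5 kcal/mol under the calculated value.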